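Which bonds have to be made and broken in `CC[C:9](CC=O)([CH2:8]C)[Se@:5](C)=[O:6]>>CC/[C:9](CC=O)=[CH:8]\C.C[Se:5][OH:6]`, and how high is the barrier of this step? H8-O6 has to form, while H8-C8 and C9-Se5 have to break. The step drawn here, read from left to right, is a selenoxide syn elimination. The reactant is a selenoxide: its selenium, Se5, carries a methyl group and the doubly bonded oxygen O6, and it is attached to C9, with its configuration defined in the drawing. C9 bears no hydrogen; besides Se5 and C8, it carries an ethyl group and a methylene group that leads on to an aldehyde carbonyl. C8 is a methylene carbon with a methyl group and two hydrogens, and H8 is the one that O6 takes up. In the alkene product, C8-C9 rises to a double bond; C9 bears the ethyl group and the aldehyde-bearing methylene group, and C8 bears the methyl group and one hydrogen, with methyl and ethyl drawn on the same side. In the second product, Se5-O6 drops to a single bond; Se5 bears the methyl group and O6, and O6 bears the former H8. Gas phase, electronic energies, barriers from the reactant at its lowest located minimum; the geometries come from B3LYP-D3(BJ)/def2-SVP. This step's barrier reads 17.0 kcal/mol at B3LYP-D3(BJ)/def2-SVP and 20.1 kcal/mol at B3LYP-D3(BJ)/def2-TZVP, a move by +3.1 kcal/mol. The moves of 151 steps computed alike in its class have the median +2.6 kcal/mol; eight of ten of those steps lie between +1.6 kcal/mol and +3.2 kcal/mol: this step lies inside that span. For a next step of this class computed alike, add the class's median to its barrier at B3LYP-D3(BJ)/def2-SVP and allow 1.0 kcal/mol either way for the barrier at B3LYP-D3(BJ)/def2-TZVP: for eight of ten or more of the counted steps the allowance was enough. With nothing added this step's barriers at B3LYP-D3(BJ)/def2-SVP and at B3LYP-D3(BJ)/def2-TZVP lie 3.1 kcal/mol apart; with the median added the sum reads 19.6 kcal/mol and misses by 0.5 kcal/mol: within the allowance. This step is not among the 151 steps counted.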